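`[CH2:2]=[N+:5]=[N-:1].C[C:7]([N+](=O)[O-])=[CH2:4]>>C[C@@:7]1([N+](=O)[O-])[N:1]=[N:5][CH2:2][CH2:4]1`

`[CH2:2]=[N+:5]=[N-:1].CC(=O)[C:7](C)=[CH2:4]>>CC(=O)[C@:7]1(C)[N:1]=[N:5][CH2:2][CH2:4]1`

Read from left to right, both reactions drawn here are of one class: each is a 1,3-dipolar cycloaddition of a diazo compound to an alkene.

Both the nitro member and the acetyl member start from the same small molecule, diazomethane: the carbon C2 is bonded to the central nitrogen N5, which is bonded to the end nitrogen N1. Each alkene has a methylene end, C4, double-bonded to C7, and C7 also carries a methyl group. Two new bonds form, C2-C4 and N1-C7. C2-N5 drops to a single bond, and C4-C7 drops to a single bond; as drawn, no bond breaks outright. The one group that changes stands directly on C7, an atom that takes on a new bond: the nitro member has a nitro group there, bonded through its nitrogen, and the acetyl member has an acetyl group, bonded through its carbonyl carbon. Each product is a five-membered ring of N1, N5, C2, C4 and C7, with N1 and N5 joined by a double bond. C2 and C4 are ring methylene carbons, and C7 holds the methyl group and the changed group.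

The numbers compared are barriers at B3LYP-D3(BJ)/def2-SVP in the gas phase; which barrier is the lower is said only for gaps over 1.0 kcal/mol; a barrier means, for both members, the height above the separated molecules; the geometries come from B3LYP-D3(BJ)/def2-SVP for both kinds of energy, the harmonic frequencies from the same level; for the free energies every molecule counts as an ideal gas at 1 atm and 298.15 K; at the saddle point the two molecules move as one: of two molecules' translation and rotation only one molecule's is left, and the free energy counts that loss where the electronic energy does not. In electronic energy the calculation gives 5.6 kcal/mol for the nitro member and 7.1 kcal/mol for the acetyl member: the nitro member has the lower barrier, by 1.5 kcal/mol. In free energy one finds a barrier of 19.3 kcal/mol for the nitro member and of 20.5 kcal/mol for the acetyl member; the gap is 1.2 kcal/mol, and the lower barrier is the nitro member's. The nitro member's barrier moves by +13.7 kcal/mol from electronic energy to free energy, the acetyl member's by +13.4 kcal/mol; the gap between the two, counted as the acetyl member's barrier less the nitro member's, changes from +1.5 kcal/mol to +1.2 kcal/mol, by 0.3 kcal/mol. Across 124 counted pairs of 143 reactions in this class, the same change of the kind of energy moves a barrier by 13.7 kcal/mol in the median and a pair's gap by 0.5 kcal/mol, sizes without sign; eight of ten gaps move by 1.0 kcal/mol or less; the order that is called in electronic energy, in 103 pairs, stands in free energy in 100, is turned round in none and is too close to call in 3; the count takes in this pair too. Where a further pair of the class comes in, carry the gap over from electronic energy to free energy unchanged and allow 1.0 kcal/mol, which covers eight cases of ten; against a gap's 0.5 kcal/mol, a barrier's own median move is 13.7 kcal/mol: twice as much or more; these numbers leave aside how near the harmonic treatment comes to the truth. The gap of this pair moves by 0.3 kcal/mol, which lies within the 1.0 kcal/mol that covers eight cases of ten; and the order stands: the lower barrier is the nitro member's in electronic energy and in free energy.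

How often such an estimate holds was counted on some computed cases of the class; for further cases it may hold less often.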